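`C[N+:4](C)([O-:1])[CH2:2][C:5]#[C:7]c1cccc(Cl)c1`

C7-O1 has to form and C2-N4 has to break in this reaction: `C[N+:4](C)([O-:1])[CH2:2][C:5]#[C:7]c1cccc(Cl)c1>>C[N:4](C)[O:1][C:7](c1cccc(Cl)c1)=[C:5]=[CH2:2]`. As drawn, from left to right, this step is a [2,3] shift of propargylamine N-oxides to O-allenyl hydroxylamines. The reactant, `C[N+:4](C)([O-:1])[CH2:2][C:5]#[C:7]c1cccc(Cl)c1`, carries two formal charges: N4 has the plus charge, and O1, bonded to N4 alone, has the minus charge. Besides O1, N4 bears two methyl groups and the methylene carbon C2. C2 links N4 to the alkyne, whose carbons C5 and C7 are joined by a triple bond. C5 has no substituent beyond its bonds to C2 and C7. C7 bears a phenyl ring with a chlorine meta to the point of attachment. In the drawing, N4, C2 and C5 stand between O1 and C7. In the product, `[CH2:2]=[C:5]=[C:7]([O:1][N:4](C)C)c1cccc(Cl)c1`, C7-O1 is the new bond and C2-N4 is lost. C7-C5 drops to a double bond and C5-C2 rises to a double bond, giving an allene that runs from the terminal methylene C2 through C5 to C7. C7 now bears the oxygen and the aryl ring, and N4 is neutral, with its two methyl groups and O1. Barriers from the reactant at its lowest located minimum, in electronic energy, in the gas phase, on geometries optimised at B3LYP-D3(BJ)/def2-SVP. This step's barrier is 24.4 kcal/mol at M06-2X/def2-TZVP and 21.7 kcal/mol at ωB97M-V/def2-TZVP: it moves by -2.7 kcal/mol. The moves of 36 steps computed alike in its class have the median -2.0 kcal/mol; eight of ten are found in the span from -2.7 kcal/mol to -1.0 kcal/mol: this step lies at the lower edge of that span. The class's median added to the barrier at M06-2X/def2-TZVP estimates the barrier at ωB97M-V/def2-TZVP for a next step computed alike, 1.0 kcal/mol being the allowance: eight of ten or more of the steps counted came within the allowance. Taken as it is, this step's barrier at M06-2X/def2-TZVP misses the one at ωB97M-V/def2-TZVP by 2.7 kcal/mol; the sum with the median, 22.4 kcal/mol, is 0.7 kcal/mol off, within the allowance. This step is one of the 36 steps counted.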